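`COC(=O)[N:3]=[N+:9]=[N-:5].O=C(C(F)(F)F)[C:2]1=[CH:6]CCC1`

Two molecules meet here. The azide has the nitrogen chain N3, N9, N5, and N3 carries the ester group, a carbonyl carbon bearing a methoxy group. N9 is the central nitrogen with the formal positive charge. N5 is the terminal nitrogen with the formal negative charge, and it bears no further group. The other partner is a five-membered carbon ring with the double bond C6-C2. C2 bears a carbonyl group whose other side is a trifluoromethyl group, C6 bears a single hydrogen, and each of the two is bonded to a methylene of the ring.

As drawn, the whole change is `COC(=O)[N:3]=[N+:9]=[N-:5].O=C(C(F)(F)F)[C:2]1=[CH:6]CCC1>>COC(=O)[N:3]1[N:9]=[N:5][C@@:2]2(C(=O)C(F)(F)F)CCC[C@@H:6]12`. As drawn, from left to right, this step is a 1,3-dipolar cycloaddition of an azide to an alkene.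

The drawing shows which bonds are at stake. N3-C6 forms and N5-C2 forms, in the same step, and these two new bonds close a five-membered ring made of N3, N9, N5, C2 and C6. That ring shares the bond C6-C2 with the carbon ring, and C6-C2 drops to a single bond. N3-N9 drops to a single bond too. C2 now has four bonds to atoms other than hydrogen, with its carbonyl group still on it. N3 keeps the ester group, and C6 keeps its hydrogen. Along the path the bonds change in one stage.

Numbers come next. For all that stands ahead, unless the sentence names something else, read every energy as electronic energy at B3LYP-D3(BJ)/def2-SVP in the gas phase and every barrier as measured from the complex of the two partners. The bond orders are of Wiberg's kind, in the IAO basis.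

Where on the way does the transition state lie? In the calculation, the transition state comes at 42% of the stretch of the path in which the bonds change.

What lengths and bond orders do N3-C6 and N5-C2 have there? On the computed path, at 42% of the stretch of the path in which the bonds change, the electronic energy at B3LYP-D3(BJ)/def2-SVP in the gas phase is 18.9 kcal/mol above the complex of the two partners, with N3-C6 at 2.05 Å (bond order 0.36), N5-C2 at 2.30 Å (0.27).

How high is the barrier? The calculation finds an 18.9 kcal/mol barrier at B3LYP-D3(BJ)/def2-SVP in the gas phase, in electronic energy, above the complex of the two partners. Beside it stands a 22.3 kcal/mol barrier at ωB97M-V/def2-TZVP//B3LYP-D3(BJ)/def2-SVP in the gas phase, in electronic energy, above the complex of the two partners.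

How far along their change in bond order do the two forming bonds stand at that saddle point? At the transition state the two forming bonds stand, on average, at 33% of their change in bond order; under 40% counts as early and over 60% as late, so it is early; the per cent of the stretch measures something else, the place on the way.

Where do N3-C6 and N5-C2 stand beyond the transition state? On the computed path, at 97% of the stretch of the path in which the bonds change, the electronic energy at B3LYP-D3(BJ)/def2-SVP in the gas phase is 10.1 kcal/mol below the complex of the two partners, with N3-C6 at 1.53 Å (bond order 0.91), N5-C2 at 1.65 Å (0.85).

At 97% of that stretch the path is not yet at its end: the energy there lies 7.0 kcal/mol above the minimum at the product end of the path. The calculation gives a reaction energy of -17.1 kcal/mol at B3LYP-D3(BJ)/def2-SVP in the gas phase, in electronic energy, between the minima at the two ends of the path.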